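Trust nothing but the drawing: `CN(C)C(=O)[C:3]1=[CH:1][C:2](=O)[CH2:6]1>>CN(C)C(=O)[C:3]([CH:1]=[C:2]=O)=[CH2:6]`. On that drawing C2-C6 breaks, and no bond has to form. Check the rest atom by atom against the same two structures: C2-C1 rises to a double bond, C3-C6 rises to a double bond, and C1-C3 drops to a single bond. Nothing in that reading needs a calculation, only a finger on the labels.

The reactant holds a four-membered ring. Its atoms are C1, C2, C3 and C6, and the drawn double bond lies between C3 and C1. C2 carries the carbonyl oxygen, C3 carries the dimethylamide group, and C6 is the methylene carbon of the ring. On the right the ring is gone: C6 has become a methylene end on C3, and C2 stands between C1 and the oxygen, doubly bonded to both. Count the hydrogens too: C1 bears one on both sides, C6 bears two on both sides, and none moves. The dimethylamide group stays on C3 throughout.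

The step drawn here, read from left to right, is an electrocyclic ring opening of a cyclobutenone to a vinylketene.

A drawing gives bonds and stops there. Numbers need terms, stated at the outset. As a convention, unless something else is named, an energy here is an electronic energy at B3LYP-D3(BJ)/def2-SVP in the gas phase, and a barrier is counted from the minimum at the reactant end of the path. Charges are IAO charges and bond orders are Wiberg bond orders in the IAO basis. The path has a single stage.

Start with the bond that must go. What length and bond order does C2-C6 carry on the way up, and at what energy? The point at 26% of the stretch of the path in which the bonds change has an electronic energy at B3LYP-D3(BJ)/def2-SVP in the gas phase of 17.1 kcal/mol above the minimum at the reactant end of the path, with 1.86 Å for C2-C6 (bond order 0.74).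

Keep an eye on C2 and C6, the two atoms of the bond in question. Where on the path is C2-C6 half changed? C2-C6 is half changed at 51% of the stretch of the path in which the bonds change.

Where does the transition state lie? 55% of that stretch lies before the transition state. How far has the bond change come at the transition state? Judged by how far the bond change has come at the transition state, 56% (under 40% early, over 60% late), the transition state is central; the per cent of the stretch says where it lies on the way, which is another measure.

What is left of C2-C6 at that place on the path? The point at 55% of the stretch of the path in which the bonds change has an electronic energy at B3LYP-D3(BJ)/def2-SVP in the gas phase of 25.5 kcal/mol above the minimum at the reactant end of the path, with 2.09 Å for C2-C6 (bond order 0.44). From the point at 55% of that stretch the energy has 27.4 kcal/mol yet to fall to the minimum at the product end of the path. The calculation gives a reaction energy of -1.9 kcal/mol in electronic energy between the minima at the two ends of the path at B3LYP-D3(BJ)/def2-SVP in the gas phase.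

And how high is the barrier that C2-C6 has to pass? The step has a 25.5 kcal/mol barrier in electronic energy above the minimum at the reactant end of the path at B3LYP-D3(BJ)/def2-SVP in the gas phase. Beside it stands a 28.2 kcal/mol barrier in electronic energy above the minimum at the reactant end of the path at ωB97M-V/def2-TZVP//B3LYP-D3(BJ)/def2-SVP in the gas phase.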